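`C[C@@H:7]1[CH:3]=[C:2](c2ccccn2)[CH2:9][C:1]1=[O:4]`

Which bonds change in this step, and what stands at its reacting atoms? As drawn, the carbonyl carbon C1 of the reactant has the methyl-bearing carbon C7 on one side and the methylene carbon C9 on the other, and the whole step reads `C[C@@H:7]1[CH:3]=[C:2](c2ccccn2)[CH2:9][C:1]1=[O:4]>>C/[CH:7]=[CH:3]\[C:2](c1ccccn1)=[CH2:9].[C-:1]#[O+:4]`. The step drawn here, read from left to right, is a cheletropic loss of carbon monoxide from a cyclic ketone to a diene. The reactant is a five-membered cyclic ketone, and C1, C7, C3, C2 and C9 make up its ring. C7 is a stereocentre with one hydrogen beside its methyl group. C3 carries one hydrogen and is double-bonded to C2, which bears a pyridyl group, attached through the ring carbon next to the pyridine nitrogen. The products are the open-chain diene `[CH2:9]=[C:2](/[CH:3]=[CH:7]\C)c1ccccn1` and `[C-:1]#[O+:4]`, made up of C1 and O4. C7-C1 breaks and C9-C1 breaks, which opens the ring. C7-C3 rises to a double bond, drawn with the methyl group and C2 cis across it. C2-C9 rises to a double bond, with C9 as a methylene end. C3-C2 drops to a single bond. C1-O4 rises to a triple bond, drawn with a formal negative charge on C1 and a formal positive charge on O4. Every barrier is taken from the reactant at its lowest located minimum; all barriers rest on electronic energies from B3LYP-D3(BJ)/def2-SVP; the structures are the gas-phase ones throughout, and a solvent model is laid on them in single-point calculations. In a conductor-like polarizable continuum model of acetonitrile this step's barrier is 59.4 kcal/mol; in the SMD (solvation model based on density) continuum model of acetonitrile it is 60.8 kcal/mol; that makes a shift of +1.4 kcal/mol. In the class as counted, 453 steps, the shifts centre on a median of +1.3 kcal/mol, with eight of ten inside +1.0 kcal/mol to +2.1 kcal/mol; this step, itself counted, lies within that span. When a further step of the class is taken up, add 1.3 kcal/mol to its barrier in the conductor-like model of acetonitrile to estimate the one in the SMD model of acetonitrile, plus or minus 0.8 kcal/mol (so far does the span reach from its median); the margin takes up the spread of the shift: how near a continuum model comes to a real solvent is another matter; the margin of this class is larger than half of its median shift (0.8 kcal/mol against 1.3 kcal/mol): in eight of ten counted steps the barrier shifts the same way, by +1.0 kcal/mol at one end and +2.1 kcal/mol at the other. Worked through for this step, 59.4 kcal/mol plus 1.3 kcal/mol equals 60.7 kcal/mol; the barrier computed in the SMD model of acetonitrile is 60.8 kcal/mol, and that leaves 0.1 kcal/mol, inside the margin; had nothing been added, 1.4 kcal/mol would lie between the two.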